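`COCC[C@:9]1([Cl:2])[N:1]=[N:3]1`

The bonds that have to be broken are C9-N1 and C9-N3, in the reaction `COCC[C@:9]1([Cl:2])[N:1]=[N:3]1>>COCC[C:9][Cl:2].[N:1]#[N:3]`. As drawn, from left to right, this step is a loss of dinitrogen from a diazirine to a carbene. The left side holds a single molecule, the diazirine `COCC[C:9]1([Cl:2])[N:1]=[N:3]1`. Its ring has three atoms, one carbon and two nitrogens. The ring carbon is C9, and the ring nitrogens are N1 and N3. C9 carries four bonds: to N1, to N3, to the chlorine Cl2 and to a methylene carbon of the side chain. N1 and N3 are joined by a double bond as drawn, and neither nitrogen bears a substituent or a hydrogen. The labelled reactant carries a stereo mark at C9 only because the labels tell the two equivalent nitrogens apart, and the labelled product carries no such mark.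

The right side holds two molecules, the carbene `COCC[C:9][Cl:2]` and dinitrogen `[N:1]#[N:3]`. C9-N1 breaks and C9-N3 breaks, so two bonds break, and each of them runs from C9 to a ring nitrogen. No bond forms between atoms that stand apart in the reactant. N1-N3 is drawn double on the left and triple on the right, so the two nitrogens depart as one molecule, bonded to each other alone. C9 ends with two bonds as drawn, one to Cl2 and one to the methylene carbon. C9-Cl2 is drawn single on both sides. Neither side of the reaction carries a formal charge.

The groups at the reacting atoms are few. The chlorine sits directly on C9, and the side chain is the other group on that carbon. From C9 the chain runs through two methylene groups to an ether oxygen, and that oxygen carries a methyl group. A methylene group therefore stands next to C9, and two carbons separate C9 from the oxygen. The chain atoms bear no labels, and no bond of the chain stands among those that change. The chain appears in the carbene with the same atoms in the same order. The carbene holds four carbons, the oxygen and the chlorine, and dinitrogen holds N1 and N3. Counted from the minimum at the reactant end of the path, the energies are electronic, at B3LYP-D3(BJ)/def2-SVP in the gas phase; how far a bond has come is measured by the share made of its change in Wiberg bond order from end to end of the path. 33.7 kcal/mol is the barrier, +12.4 kcal/mol the reaction energy. At the saddle point C9-N1 measures 1.76 Å (bond order 0.64) and C9-N3 measures 2.08 Å (bond order 0.51). 41%: so far, on the mean, the two breaking bonds have come at the saddle point; over 54 steps of the class, computed alike, the median is 37%, and the middle eight tenths run from 31% to 42%: this step lies at the upper edge of that span, within a point of its end. Up to a reaction energy of +2.2 kcal/mol, their median, these steps make up the half with the lower reaction energies, with saddle points at a median of 35%; the other half at 41%: in this class the bonds have come less far at the saddle points of the steps with the lower reaction energies; this step is of the half with the higher reaction energies. Its class beside two others computed alike, in the order of their median reaction energies; each gives that median and the median of how far the bonds have come at the saddle points: 154 steps of the kind a 1,3-dipolar cycloaddition of an azide to an alkyne: -66.5 kcal/mol, 22%; 35 steps of the kind a 1,3-dipolar cycloaddition of a nitrile oxide to an imine: -33.2 kcal/mol, 24%; this step's own class, 54 steps: +2.2 kcal/mol, 37%. On a next step of this step's class allow for 6 points to either side of the class's median: eight of ten or more of its steps lie within that; less far the lower that next step's reaction energy. At the more reliable ωB97M-V/def2-TZVP the median reaction energy for this step's class would be about -3 kcal/mol in place of +2.2 kcal/mol, so over half of the steps counted for it are downhill, not uphill.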